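I start with what is drawn. The diene `[CH2:7]=[CH:5][C:1](=[CH2:3])F` has fluorine on C1, and its two ends are C3 and C7. The partner is a five-membered ring ketone. In `O=C1CC[CH:2]=[C:6]1Br` a bromine sits on C6, and in `C[C:6]1=[CH:2]CCC1=O` a methyl group sits on that same carbon. C6 is one end of the ring double bond, right beside the carbonyl carbon, and C2 is the other end. Nothing else differs. C7-C6 forms and C3-C2 forms. That puts the group directly on a reacting atom.

Now I ask what this change should do. The forecaster reasoned that methyl would donate weakly and raise the empty orbital of the ring partner. It reasoned that bromine would pull density off the double bond and would keep that orbital low. The forecaster concluded that the bromo member would have the lower barrier. It expected a gap clear of the noise.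

Barriers are counted from the separated molecules; unless something else is named they are given in electronic energy, in the gas phase, at ωB97M-V/def2-TZVP//B3LYP-D3(BJ)/def2-SVP. On the ordering of the pair: the blind forecast that the bromo member would have the lower barrier holds: the barrier in electronic energy above the separated molecules at ωB97M-V/def2-TZVP//B3LYP-D3(BJ)/def2-SVP in the gas phase for the bromo member, 19.6 kcal/mol, is lower than that for the methyl member, 22.1 kcal/mol. The blind forecast of 2.0 kcal/mol for the gap by which the bromo member would lie below the other, both barriers taken in electronic energy above the separated molecules at ωB97M-V/def2-TZVP//B3LYP-D3(BJ)/def2-SVP in the gas phase, came out 0.5 kcal/mol too small, which counts as a hit. For the swap of methyl for bromine on C6, the barrier in electronic energy above the separated molecules at ωB97M-V/def2-TZVP//B3LYP-D3(BJ)/def2-SVP in the gas phase of the bromo member lies 2.5 kcal/mol below that of the methyl member.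

Now I look at each transition state. The reacting atoms form a ring of six atoms in both, endo. The group sits on C6. The bond I take up now is C7-C6. C7-C6 at the transition state of the methyl member, 2.43 Å, is shorter than that bond at the transition state of the bromo member, 2.55 Å. Then C3-C2, the other new bond. C3-C2 at the transition state of the methyl member, 2.09 Å, is longer than that bond at the transition state of the bromo member, 2.02 Å.

Next I weigh each member on its own. Bond orders are Wiberg bond orders in the IAO basis, at B3LYP-D3(BJ)/def2-SVP. C3-C2 is further along than C7-C6 at the transition state of the methyl member. At the transition state of the bromo member, C7-C6 is less advanced than C3-C2. Across the pair, the two members are about the same in the share of its change in bond order that C7-C6 has made and the share of its change in bond order that C3-C2 has made, all at the transition state. Where on the path do these structures stand? The transition state is early in both members.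

Where does the step end? In the calculation, the reaction energy in electronic energy between the separate, relaxed molecules of the two sides at ωB97M-V/def2-TZVP//B3LYP-D3(BJ)/def2-SVP in the gas phase for the bromo member, -44.2 kcal/mol, is lower than that for the methyl member, -40.2 kcal/mol. In a second look at the barriers, the barrier in electronic energy above the separated molecules at B3LYP-D3(BJ)/def2-SVP in the gas phase for the methyl member, 14.9 kcal/mol, is higher than that for the bromo member, 12.2 kcal/mol.

Does the C3-C2 distance at the transition state go along with the barrier here?

In this pair the lower barrier in electronic energy above the separated molecules at ωB97M-V/def2-TZVP//B3LYP-D3(BJ)/def2-SVP in the gas phase goes with the shorter C3-C2 distance at the transition state.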